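How high is the barrier of this step, and what margin do I keep when I judge a further step of its class?

Start with what the drawing shows at the reacting atoms: `C/[N+:9]([CH2-:2])=[CH:8]/[C:3](C)=O.CO/[CH:1]=[CH:7]/C>>CO[C@@H:1]1[CH2:2][N:9](C)[C@H:8]([C:3](C)=O)[C@H:7]1C`. The step drawn here, read from left to right, is a 1,3-dipolar cycloaddition of an azomethine ylide to an alkene.

Take the ylide. Its nitrogen N9 carries a methyl group and the formal positive charge. On one side N9 is joined to C2, a methylene end with the formal negative charge, and on the other, by a double bond, to C8. C8 bears one hydrogen and an acetyl group, attached through its carbonyl carbon C3. In the alkene, the double bond C7-C1 is drawn trans: C1 bears a methoxy group and one hydrogen, C7 a methyl group and one hydrogen. Two bonds form: C8-C7 joins the acetyl-bearing carbon of the ylide to the methyl-bearing carbon of the alkene, and C2-C1 joins the methylene end to the methoxy-bearing carbon. C7-C1 drops to a single bond, and the double bond at N9 drops to a single bond too. New in the product are a five-membered ring holding one uncharged nitrogen and three stereocentres, at C1, C7 and C8. The saddle point in question is endo, with the acetyl carbonyl group s-cis to the C8-N9 double bond. Endo and exo go by the alkene's methyl group here, and not by its ether group.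

Harmonic frequencies, geometries and energies all come from B3LYP-D3(BJ)/def2-SVP; ideal gases, 1 atm each, 298.15 K; both barriers are heights above the separated molecules; throughout this class two molecules meet at the saddle point. Three terms lead from the electronic barrier to the free energy of activation: zero-point energy, thermal enthalpy, and minus the temperature times the entropy, each as a change. A correction of +14.6 kcal/mol leads from this step's barrier of 6.4 kcal/mol in electronic energy to 21.0 kcal/mol in free energy. Taken alone the entropy term amounts to +13.9 kcal/mol; joining two freely moving molecules into one unit at the saddle point trades translation and rotation for vibration. The corrections of 170 counted steps of the class have a median of +14.3 kcal/mol; four fifths lie from +13.3 kcal/mol to +15.2 kcal/mol; the step told here lies inside that range. Adding 14.3 kcal/mol to the electronic barrier of each of these steps gave the one in free energy to within 1.0 kcal/mol in at least four cases in five: the margin to keep. The rule's answer for this step is 20.7 kcal/mol, the calculated barrier 21.0 kcal/mol; they part by 0.3 kcal/mol: inside the margin.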